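`C[SiH:4](C)[C@H:3]1[CH:8]=[CH:6][CH:5]=[C:9]1[N+](=O)[O-]`

Si4-C9 and Si4-C3 are the two bonds to look at in `C[SiH:4](C)[C@H:3]1[CH:8]=[CH:6][CH:5]=[C:9]1[N+](=O)[O-]>>C[SiH:4](C)[C@@:9]1([N+](=O)[O-])[CH:3]=[CH:8][CH:6]=[CH:5]1`.

Si4-C9 forms. Si4-C3 breaks.

As drawn, from left to right, this step is a [1,5]-sigmatropic shift of a silyl group around a cyclopentadiene ring.

Start with the reactant. It is a five-membered carbon ring, read round as C3, C8, C6, C5, C9 and back to C3. C3 is the one ring carbon with four single bonds: it carries one hydrogen and, through Si4, the dimethylsilyl group. Silicon Si4 carries two methyl groups and one hydrogen, and none of those three changes in this step. C8 and C6 share a double bond, and so do C5 and C9. C9 is bonded directly to C3 and carries the nitro group, drawn with a positive nitrogen and a negative oxygen. Each of C8, C6 and C5 carries one hydrogen, and C9 carries none. The silyl group and the nitro group therefore stand on adjacent ring carbons in the reactant.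

Now the product. Si4 stands on C9, which carries both the dimethylsilyl group and the nitro group and is now the ring carbon with four single bonds. C3 keeps its hydrogen and has no silicon left on it. No atom leaves the molecule and no hydrogen changes place, so reactant and product are isomers.

The ring has to redraw its double bonds as well. There are two of them on each side of the arrow, but they stand in new places. C3-C8 rises to a double bond. C5-C6 rises to a double bond. C9-C5 drops to a single bond. C6-C8 drops to a single bond. The product ring reads C9, C3, C8, C6, C5 and back to C9, still five-membered, and C3 and C9 stay bonded to each other throughout.

So the reacting carbon that gives up the silicon carries a hydrogen, and the reacting carbon that takes it up carries the nitro group.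

Counted from the minimum at the reactant end of the path, the energies are electronic, at B3LYP-D3(BJ)/def2-SVP in the gas phase; how far a bond has come is measured by the share made of its change in Wiberg bond order from end to end of the path.

This step's barrier is 15.3 kcal/mol and its reaction energy +4.6 kcal/mol.

The saddle point in numbers: Si4-C9 2.21 Å (bond order 0.37) and Si4-C3 2.26 Å (bond order 0.33).

The 152 steps of its class, computed alike, have a median of 51% for how far the two forming and breaking bonds have come at the saddle point, and eight of ten lie between 49% and 54%; here it is 55% on the mean: this step lies at the upper edge of that span, within a point of its end.

Halved at the median of their reaction energies, +1.4 kcal/mol, these steps show a median of 50% at the saddle points of the half with the lower reaction energies and of 52% in the other half: in this class the bonds have come less far at the saddle points of the steps with the lower reaction energies; this step is of the half with the higher reaction energies.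

Three classes computed alike, in the order of their median reaction energies, each with that median and with the median of how far the bonds have come at its saddle points: 258 steps of the kind a 1,3-dipolar cycloaddition of an azomethine ylide to an alkene: -43.0 kcal/mol, 27%; 614 steps of the kind a hetero-Diels-Alder reaction of a diene with a heterodienophile: -15.4 kcal/mol, 43%; this step's own class, 152 steps: +1.4 kcal/mol, 51%.

Within 3 points of the median of this step's class: there lie eight of ten or more of its steps, and so much a next step of the class has to allow for; less far the lower that next step's reaction energy.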